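Start with what you can read off the drawing, the groups on and next to the reacting atoms: `F[C:2]([CH:6]=[CH2:9])=[CH2:1].C[C:7](c1ncco1)=[S:8]>>C[C@@:7]1(c2ncco2)[CH2:9][CH:6]=[C:2](F)[CH2:1][S:8]1`. As drawn, from left to right, this step is a hetero-Diels-Alder reaction of a diene with a thiocarbonyl compound. What is the diene? It is a chain of four carbons, C1, C2, C6 and C9, with double bonds C2-C1 and C9-C6, and both of its ends, C1 and C9, are unsubstituted methylene groups. Its one substituent is a fluorine on C2, an inner carbon right next to the end C1, while C6 bears only hydrogen. And the partner? Here C7 is double-bonded to S8 and bears a methyl group and an oxazole ring, joined through the ring carbon that lies between nitrogen and oxygen. Which bonds change? Two bonds form, C9-C7 and C1-S8, one at each end of the diene. C7-S8 drops to a single bond, as do C2-C1 and C9-C6, and C6-C2 rises to a double bond. What is new in the product? A six-membered ring holding sulfur, in which C7 now bears four different substituents: S8, C9, the methyl group and the oxazole ring. In this class two molecules meet at the saddle point; its barriers here are measured from the separated molecules, at B3LYP-D3(BJ)/def2-SVP, on that level's own geometries and harmonic frequencies, each gas ideal at 1 atm, 298.15 K. The Gibbs free energy of activation is the electronic barrier plus the changes in zero-point energy and thermal enthalpy, plus the entropy term, which is minus the temperature times the change in entropy. In free energy the barrier of this step reads 21.3 kcal/mol, in electronic energy 7.0 kcal/mol: they differ by the correction, +14.3 kcal/mol. Two molecules become one unit at the saddle point, so free motion turns into vibration: the entropy term alone comes to +13.7 kcal/mol. With 148 of the class's steps counted the median correction is +14.7 kcal/mol; four in five range from +13.8 kcal/mol to +15.8 kcal/mol; the step told here lies inside that range. The rule to carry over: electronic barrier plus 14.7 kcal/mol gives the barrier in free energy, within 1.1 kcal/mol for at least four in five counted steps. 7.0 kcal/mol plus 14.7 kcal/mol makes 21.7 kcal/mol; computed: 21.3 kcal/mol; the gap, 0.4 kcal/mol, lies inside the margin.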